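`CC(=O)c1cccc[c:4]1-[c:9]1[n:6][o:5][c:1](=O)[o:3]1>>CC(=O)c1cccc[c:4]1[N:6]=[C:9]=[O:3].O=[C:1]=[O:5]`

`O=[c:1]1[o:5][n:6][c:9](-[c:4]2ccccc2Br)[o:3]1>>O=[C:1]=[O:5].Brc1cccc[c:4]1[N:6]=[C:9]=[O:3]`

The two reactions drawn here belong to one class: read from left to right, each is a loss of carbon dioxide from a dioxazolone to an isocyanate (the Lossen type).

What stays the same in the acetyl member and the bromo member is the heterocycle: each starting molecule is a benzene ring that carries a five-membered dioxazolone ring. Going round that ring, C9 is bonded to N6, N6 to O5, O5 to C1, C1 to O3, and O3 back to C9. C1 also holds a carbonyl oxygen outside the ring, and C9 holds the benzene ring through its carbon C4.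

The same bonds change in both reactions. C4-N6 forms, and three bonds break: C4-C9, N6-O5 and C1-O3. The benzene ring thus changes its point of attachment, from C9 to N6. C9-O3 rises to a double bond, and O5-C1 rises to a double bond.

One group differs. The acetyl member has an acetyl group on a ring carbon of the benzene ring, and the bromo member has a bromine atom in that place. That ring carbon is bonded directly to C4, so the group sits next to a reacting atom. Neither group takes part in the bonds that change.

Each reaction gives two products. One is carbon dioxide, built from C1, O5 and the carbonyl oxygen on C1. The other is the aryl isocyanate, with the chain N6, C9, O3 on C4 and the acetyl group or the bromine atom still on its ring carbon.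

Every barrier below is an electronic energy in the gas phase; the zero of both barriers is the reactant at its lowest located minimum; each structure is the one optimised at B3LYP-D3(BJ)/def2-SVP, whatever the level of its energy; which barrier is the lower is said only for gaps over 1.0 kcal/mol.

At B3LYP-D3(BJ)/def2-SVP the barrier is 39.6 kcal/mol for the acetyl member and 38.8 kcal/mol for the bromo member; at 0.8 kcal/mol apart the two are too close to call.

For the acetyl member the barrier at B3LYP-D3(BJ)/def2-TZVP is 35.7 kcal/mol, for the bromo member it is 34.2 kcal/mol, a gap of 1.5 kcal/mol with the bromo member as the lower.

The barriers move by -3.9 kcal/mol for the acetyl member and by -4.6 kcal/mol for the bromo member between B3LYP-D3(BJ)/def2-SVP and B3LYP-D3(BJ)/def2-TZVP; taken as the bromo member's barrier less the acetyl member's, the gap is -0.8 kcal/mol at B3LYP-D3(BJ)/def2-SVP and -1.5 kcal/mol at B3LYP-D3(BJ)/def2-TZVP, a move of 0.7 kcal/mol.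

Over 269 counted pairs, made of 190 reactions of this class, a gap moves by 0.1 kcal/mol in the median where a barrier moves by 4.1 kcal/mol (sizes alone), and by 0.3 kcal/mol or less in eight pairs of ten; taken over the 63 pairs whose gap is called at B3LYP-D3(BJ)/def2-SVP: the same order at B3LYP-D3(BJ)/def2-TZVP in 49, the other order in none, too close to call in 14; the class's count takes in this pair too.

Should a further pair of this class come up, the estimate of the gap at B3LYP-D3(BJ)/def2-TZVP is the gap at B3LYP-D3(BJ)/def2-SVP, to within 0.3 kcal/mol in eight cases of ten; against a gap's 0.1 kcal/mol, a barrier's own median move is 4.1 kcal/mol: twice as much or more; these numbers leave aside how near either level comes to the truth.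

This pair's own move of the gap, 0.7 kcal/mol, lies beyond the 0.3 kcal/mol that covers eight cases of ten; and an order that cannot be called at B3LYP-D3(BJ)/def2-SVP is called at B3LYP-D3(BJ)/def2-TZVP: the lower barrier is the bromo member's.

How often such an estimate holds was counted on some computed cases of the class; for further cases it may hold less often.

Outside that comparison, on the same geometries, the more reliable ωB97M-V/def2-TZVP gives barriers of 43.2 kcal/mol for the acetyl member and 41.2 kcal/mol for the bromo member.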